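`[O:9]=[CH2:5].[H]/N=[CH:7]\[CH:6]=C=C`

The bonds to be made and broken, C5-C6 and C7-O9 on the one side and C7-C6 on the other, are read off the labelled reaction `[O:9]=[CH2:5].[H]/N=[CH:7]\[CH:6]=C=C>>[H]/N=[CH:7]\[O:9][CH2:5][CH:6]=C=C`. The steps classed with this one are steps that start from two molecules, taken from a public data set and computed anew; they share one pattern of bonds with it: a carbon-carbon bond forms, a carbon-oxygen bond forms, a carbon-carbon bond breaks and a carbon-oxygen double bond becomes a single bond. Membership goes by the changing bonds and by which of them share an atom, not by what else the molecules bear; the largest member has 10 non-hydrogen atoms. One partner is formaldehyde, whose carbon C5 bears two hydrogens and a double bond to O9. The other partner is an imine joined to an allene. Its carbon C7 bears one hydrogen, a double bond to a nitrogen that carries a hydrogen of its own, and a single bond to C6. C6 is an end of the allene unit: it bears one hydrogen and a double bond to the central allene carbon, which is doubly bonded to a terminal methylene. C7-C6 breaks and C5-C6 forms, which places the allene unit on C5. C7-O9 forms, joining the carbonyl oxygen to C7, and C5-O9 drops to a single bond. At the saddle point the reacting atoms C5, O9, C7 and C6 form a ring of four atoms. New in the product is an oxygen bridge: O9 holds C7 and C5 by single bonds, C7 now bears its hydrogen, the imine nitrogen and O9, and C5 bears two hydrogens, O9 and C6. The geometries come from B3LYP-D3(BJ)/def2-SVP; the barriers, electronic energies in the gas phase, count from the separated molecules. The barrier of this step: 69.2 kcal/mol at B3LYP/def2-SVP; 65.2 kcal/mol at B3LYP-D3(BJ)/def2-SVP; the move, -4.0 kcal/mol. That move has a median of -5.4 kcal/mol in its class (73 steps computed alike) and runs from -7.3 kcal/mol to -4.3 kcal/mol in eight of ten: this step lies over the upper end of that span. Take the barrier at B3LYP/def2-SVP of a next step computed alike and add the median of its class; the barrier at B3LYP-D3(BJ)/def2-SVP should lie within 1.9 kcal/mol of that: the sum lay that near in eight of ten or more of the steps counted. If nothing is added, this step's barrier at B3LYP/def2-SVP is 4.0 kcal/mol off the one at B3LYP-D3(BJ)/def2-SVP; the class's median added gives a sum of 63.8 kcal/mol, 1.4 kcal/mol away: within the allowance; the allowance is the longer of the span's two sides from the median, so a step beyond the end nearer the median can still lie within the allowance. This step is one of the 73 steps counted.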